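I look at the drawn atoms before anything else. `[N-:3]=[N+:6]=[O:1]` is a three-atom chain, N3, N6, O1, with the formal negative charge on N3 and the formal positive charge on N6. `c1cc(C[C:2]#[CH:4])co1` has a triple bond between C2 and C4. C4 is the terminal carbon, and it carries one hydrogen. C2 is the substituted carbon. It carries a methylene group, and that methylene group links it to a furan ring.

The two ends of the chain have to reach the two ends of the triple bond. I see two ways to do that. In one, O1 bonds to C2 and N3 bonds to C4: `[N-:3]=[N+:6]=[O:1].c1cc(C[C:2]#[CH:4])co1>>c1cc(C[c:2]2[o:1][n:6][n:3][cH:4]2)co1`. I call this the substituted carbon at oxygen path. It gives `c1cc(C[c:2]2[cH:4][n:3][n:6][o:1]2)co1`. In the other, O1 bonds to C4 and N3 bonds to C2: `[N-:3]=[N+:6]=[O:1].c1cc(C[C:2]#[CH:4])co1>>c1cc(C[c:2]2[n:3][n:6][o:1][cH:4]2)co1`. That is the substituted carbon at nitrogen path, and it gives `c1cc(C[c:2]2[cH:4][o:1][n:6][n:3]2)co1`. Each path forms two new bonds. Each closes a five-membered ring from the chain and the two carbons of the triple bond, with the methylene group left on C2.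

Which of the two should come with the lower barrier? The forecaster reasoned, probably mistakenly, that N3 would be the nucleophilic end of the chain, which in nitrous oxide is usually taken to be the oxygen. It reasoned, probably also mistakenly, that O1 would be the electrophilic end, which is usually taken to be the terminal nitrogen. It thought that both frontier orbitals of the triple bond would lean toward C4, the unsubstituted carbon. The forecaster argued that the main orbital contact should join N3 to C4. That contact would leave O1 on C2. The forecaster thought that the furylmethyl group on C2 would sit best beside the small oxygen end. The forecaster expected that the substituted carbon at oxygen path would have the lower barrier.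

Unless the sentence names something else, read every energy as electronic energy at ωB97M-V/def2-TZVP on geometries from B3LYP-D3(BJ)/def2-SVP in the gas phase and every barrier as measured from the separated molecules. On the two barriers, the blind forecast that the substituted carbon at oxygen path would have the lower barrier does not hold: the barrier in electronic energy above the separated molecules at ωB97M-V/def2-TZVP//B3LYP-D3(BJ)/def2-SVP in the gas phase on the substituted carbon at nitrogen path, 28.1 kcal/mol, and that on the substituted carbon at oxygen path, 27.7 kcal/mol, are about the same.

Now I walk up each path to its saddle point. At each transition state the reacting atoms form a ring of five atoms. For the progress of the new bonds I need one convention: by bond order is meant the Wiberg bond order in the IAO basis, at B3LYP-D3(BJ)/def2-SVP.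

I take the substituted carbon at oxygen path now. Its transition state shows O1-C2 at 2.17 Å and N3-C4 at 2.02 Å at the transition state of the substituted carbon at oxygen path. O1-C2 has covered 22% of the way to its product bond order, and N3-C4 has covered 31% of the way to its product bond order.

Now I turn to the substituted carbon at nitrogen path. There the transition state has O1-C4 at 2.12 Å and N3-C2 at 2.05 Å at the transition state of the substituted carbon at nitrogen path. O1-C4 has covered 25% of the way to its product bond order, and N3-C2 has covered 30% of the way to its product bond order.

As for where on the way these saddle points sit, the transition state is early in both paths.

I come back to the gap between the two barriers. The barrier in electronic energy above the separated molecules at ωB97M-V/def2-TZVP//B3LYP-D3(BJ)/def2-SVP in the gas phase of the substituted carbon at oxygen path and that of the substituted carbon at nitrogen path lie 0.4 kcal/mol apart, which counts as about the same. As for a winner, the substituted carbon at oxygen path and the substituted carbon at nitrogen path lie too close to name a winner.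

The two products still need a look. The reaction energy in electronic energy between the separate, relaxed molecules of the two sides at ωB97M-V/def2-TZVP//B3LYP-D3(BJ)/def2-SVP in the gas phase on the substituted carbon at oxygen path, -47.8 kcal/mol, is lower than that on the substituted carbon at nitrogen path, -46.6 kcal/mol.

One last comparison of the two barriers remains. The barrier in electronic energy above the separated molecules at B3LYP-D3(BJ)/def2-SVP in the gas phase on the substituted carbon at nitrogen path, 22.8 kcal/mol, and that on the substituted carbon at oxygen path, 22.1 kcal/mol, are about the same.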